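Read from the structures alone, the step `CC(C)(C)[N+:3](=[CH2:4])[O-:9].OC[C:8]#[CH:6]>>CC(C)(C)[N:3]1[CH2:4][CH:6]=[C:8](CO)[O:9]1` places a tert-butyl group on N3 and a hydroxymethyl group on C8, and each of these two substituents stands directly on a reacting atom. As drawn, from left to right, this step is a 1,3-dipolar cycloaddition of a nitrone to an alkyne.

The nitrone `CC(C)(C)[N+:3](=[CH2:4])[O-:9]` has three reacting atoms in a row: the methylene carbon C4, the nitrogen N3 and the oxygen O9. C4 bears two hydrogens and is joined to N3 by a double bond. N3 carries the tert-butyl group and a formal positive charge; O9 is bonded to N3 alone and carries a formal negative charge. The alkyne `OC[C:8]#[CH:6]` brings two reacting atoms, joined by a triple bond. C6 is the terminal carbon and bears one hydrogen; C8 is the internal carbon and bears the hydroxymethyl group, whose oxygen takes part in none of the bonds that change. The drawn reaction joins the two molecules in one definite sense: the methylene carbon of the nitrone meets the terminal carbon of the alkyne, and the oxygen of the nitrone meets the substituted carbon. Two bonds form, C4-C6 and O9-C8. C4-N3 drops to a single bond, and C6-C8 drops to a double bond. The link between N3 and O9 is drawn single on both sides of the arrow. The product `CC(C)(C)[N:3]1[CH2:4][CH:6]=[C:8](CO)[O:9]1` is a neutral five-membered ring closed by the two new bonds; its one double bond carries the hydroxymethyl group at C8 and a single hydrogen at C6, and N3 keeps the tert-butyl group.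

Electronic energies in the gas phase, barriers from the complex of the two partners; both levels on geometries from B3LYP-D3(BJ)/def2-SVP. From the separated molecules this step's barrier at B3LYP-D3(BJ)/def2-SVP reads 0.0 kcal/mol; they first bind to a complex 15.5 kcal/mol below them, and from that complex the barriers here are counted. The depth of the complex is no sharp number here: in a double-zeta basis close partners borrow each other's basis functions, and that lowers both the complex and the transition state by a few kcal/mol against the separated molecules. Between B3LYP-D3(BJ)/def2-SVP and ωB97M-V/def2-TZVP this step's barrier moves by +3.3 kcal/mol: from 15.5 kcal/mol to 18.8 kcal/mol. Eight of ten of the 230 steps of its class computed alike show a move between +0.8 kcal/mol and +3.4 kcal/mol, with a median of +2.4 kcal/mol: this step lies inside that span. For a next step of this class computed alike: add the class's median to the barrier at B3LYP-D3(BJ)/def2-SVP and allow for 1.6 kcal/mol: in eight of ten or more of these steps the sum lay that near the barrier at ωB97M-V/def2-TZVP. On this step itself 15.5 kcal/mol with the median added gives 17.9 kcal/mol, 0.9 kcal/mol from the 18.8 kcal/mol at ωB97M-V/def2-TZVP: within that allowance; with nothing added the two barriers lie 3.3 kcal/mol apart; this step is one of the 230 steps counted.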